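Look at the step as drawn: `n1(C2CCCCC2)nc(C2CC2)[c:7]c1N(C(Cn1nnc(-c2ccccc2)n1)=O)C[CH:5]=[CH2:2]>>n1(c2N(C(=O)Cn3nc(-c4ccccc4)nn3)C[CH:5][CH2:2][c:7]2c(C2CC2)n1)C1CCCCC1`. C7 is a carbon of the five-membered ring with two adjacent nitrogens, and it carries the radical. Its neighbours in that ring are the carbon bearing the cyclopropyl group and the carbon bearing the amide nitrogen. That same nitrogen holds the allyl group, whose methylene end is C2 and whose inner carbon is C5. So you have the radical centre and the alkene tied to each other through the amide nitrogen. In kind, the step is a closure of a six-membered ring by an aryl radical on an allyl group. Which bonds change? C2-C7 forms, and C2-C5 turns into a single bond. In the product the unpaired electron sits on C5. Now, how far apart are C2 and C7 at the saddle? The computed structure shows C2-C7 at 2.37 Å in the transition structure, and you can set this beside C2-C7 measuring 1.50 Å at the path's product end. And the alkene bond? Here you have C2-C5 of length 1.32 Å at the path's start, C2-C5 at 1.34 Å at the saddle point and C2-C5 at 1.50 Å at the product end. How large is the barrier, and where does the step end? For the energies, barriers count from the starting minimum, as gas-phase free energy (1 atm, 298 K, low modes treated after Grimme). OrbMol v2 (a neural network potential) supplied both geometries and energies. The calculation gives a barrier of 5.3 kcal/mol. Next comes a reaction energy of -42.4 kcal/mol, from start to end of the path. The path started from a single initial conformer. The potential imitates ωB97M-V with def2-TZVPD.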